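Question: for the loss of water from `C[C@@H](O)CNC=O`, which bonds change, how far has each come at the saddle point, and how high is the barrier?

The forecaster saw the drawn structures and the list of bonds that change; it saw no length, no bond order, no charge and no energy of the calculation. The labelled reactant is `C[C@@H:9]([OH:7])[CH2:8]NC=O`. C9 bears a methyl group, the hydroxyl oxygen O7 and a hydrogen. Its neighbour C8 bears H8 and the nitrogen of a formamide group. The products are drawn as `C[CH:9]=[CH:8]N[CH+][O-]` and water, `[OH2:7]`. Setting the two sides next to each other, O7-H8 forms, C8-H8 breaks, C9-O7 breaks and C9-C8 rises to a double bond; the formyl C=O is also redrawn as a charge-separated single bond, which is only a resonance form of the same group. The reacting atoms C9, O7, H8 and C8 make up a ring of four atoms at the transition state.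

The forecaster reasoned that so small a ring would force the hydrogen into a sharply bent transfer, and that the oxygen would be a poor acceptor for it while bound to carbon. It reasoned that nothing around the molecule would help the leaving hydroxyl group or take up the proton. The forecaster expected these features to push the barrier up. Two features of the substrate were expected to bring it down again. The forecaster argued that the methyl group on C9 should make positive character at that carbon easier to bear. The forecaster thought that the nitrogen lone pair would conjugate with the forming double bond, and that part of this gain would be felt at the transition state. Against this, the forecaster argued that the nitrogen would make H8 less willing to leave with proton character. On the look of the transition state, the forecaster reasoned that the new bond would form only as the old ones were largely broken, so the transition state should be late. The forecaster expected both C9-O7 and C8-H8 to be stretched there, with the carbon-oxygen bond stretched the more.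

The saddle point and the energies at B97-D3/def2-mSVP are those of the data set of Grambow, Pattanaik and Green: electronic energies in the gas phase, each side as the set optimised it, the molecules of a side together as one complex. The set checked that the motion of the imaginary mode fits the bonds that change and reports no path followed down from the saddle point. Bond orders (Wiberg, IAO basis) and IAO charges are ours, at B3LYP-D3(BJ)/def2-SVP on the set's geometries, as is any energy named at that level.

The geometry of the two breaking bonds comes before anything else. The calculation gives C8-H8 measuring 1.10 Å in the reactant and C9-O7 measuring 1.41 Å. Beside these it puts O7-H8 at 1.13 Å and C8-H8 at 1.68 Å and C9-O7 at 1.62 Å at the transition state. For the bond to oxygen that water keeps, the calculation gives O7-H8 measuring 0.97 Å in the products' complex. The saddle point carries a single imaginary frequency of 1180i cm-1.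

The next question is what the bond orders say of the same ring. The calculation finds a bond order of 0.55 for O7-H8 at the transition state, a bond order of 0.31 for C8-H8 and a bond order of 0.74 for C9-O7. For the carbon-carbon bond it finds a bond order of 1.11 for C9-C8. On how far the two breaking bonds have come: C8-H8 stands at 67% of its change in bond order, and C9-O7 stands at 26% of its change in bond order. O7-H8 stands at 62% of its change in bond order. At the transition state, C8-H8 is further along than C9-O7, and O7-H8 is further along than C9-O7 at the transition state. The three forming and breaking bonds have made 52% of their change in bond order on average at the transition state.

The charges tell where the electrons of the ring sit. On the carbon that gives up the hydrogen, the calculation shows C8 with a charge of -0.16 e in the reactant and C8 with a charge of -0.39 e at the transition state. For the hydrogen itself it shows H8 with a charge of 0.14 e in the reactant and H8 with a charge of 0.29 e at the transition state. For the carbon that gives up the oxygen it shows C9 with a charge of 0.12 e in the reactant and C9 with a charge of 0.08 e at the transition state.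

Now the energies. The calculation gives a barrier above the reactant that comes to 60.3 kcal/mol. For the step as a whole it gives a reaction energy that comes to 14.0 kcal/mol. For the way back it gives a 46.3 kcal/mol reverse barrier above the products' complex.

The verdicts are taken item by item. On the barrier: the blind forecast of 63.0 kcal/mol for the barrier was 2.7 kcal/mol too high. On C8-H8: the blind forecast of 1.38 Å for C8-H8 at the transition state was 0.30 Å too short. On C9-O7: the forecast of 2.00 Å for C9-O7 was 0.38 Å too long. On the position of the transition state: the blind forecast that the transition state would be late does not hold: this is a central transition state.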